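Which bonds have to be made and broken in `N#CC[C@@H:4]1C[CH:8]=[CH:7][CH:2]=[CH:3]1>>N#CC[C:4]1=[CH:3][CH:2]=[CH:7][CH2:8]C1`? H4-C8 has to form and H4-C4 has to break.

The step drawn here, read from left to right, is a [1,5]-sigmatropic hydrogen shift.

What is the reactant? It is a six-membered carbon ring with two double bonds, C3-C2 and C7-C8. The single bond C2-C7 joins them, so C8, C7, C2 and C3 make up a conjugated diene. The other two ring atoms are saturated: C4 and an unlabelled methylene that stands between C4 and C8.

What sits at the atoms that exchange the hydrogen? C4 bears H4 and a cyanomethyl side chain, and it is bonded to C3 and to the ring methylene. As drawn, it is a stereocentre. C8 bears one hydrogen of its own and is bonded to C7 and to the ring methylene. C3, C2 and C7 carry one hydrogen each.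

How are C4 and C8 connected? The short way runs through the ring methylene, the long way through C3, C2 and C7. H4 ends up at the far end of the long way.

What becomes of the bonds along that chain? C4-C3 rises to a double bond, and so does C2-C7. C3-C2 drops to a single bond, and so does C7-C8. The ring keeps its six carbons.

What is new in the product? Its diene now runs through C4, C3, C2 and C7, with the cyanomethyl side chain on C4, which has lost H4. C8 is now a methylene carrying the former H4, bonded to the ring methylene.

The geometries come from B3LYP-D3(BJ)/def2-SVP; the barriers, electronic energies in the gas phase, count from the reactant at its lowest located minimum. -0.2 kcal/mol: by so much this step's barrier moves from M06-2X/def2-TZVP, 44.9 kcal/mol, to ωB97M-V/def2-TZVP, 44.7 kcal/mol. Eight of ten of the 502 steps of its class computed alike show a move between -0.4 kcal/mol and +1.0 kcal/mol, with a median of +0.2 kcal/mol: this step lies inside that span. Between M06-2X/def2-TZVP and ωB97M-V/def2-TZVP the class's median move is small, +0.2 kcal/mol: on a next step of this class computed alike it is the allowance that counts: 0.8 kcal/mol around the barrier at M06-2X/def2-TZVP with the median added, as in eight of ten or more of these steps. For this step too the sum came within the allowance: 45.1 kcal/mol, 0.4 kcal/mol from its barrier at ωB97M-V/def2-TZVP.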